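Which bonds have to be made and broken in `C[CH:3]=[N+:9]=[N-:8].CO/[CH:6]=[CH:4]/C>>CO[C@@H:6]1[C@H:3](C)[N:9]=[N:8][C@H:4]1C`? C3-C6 forms, joining the diazo carbon to the alkene carbon that bears the methoxy group. N8-C4 forms, joining the terminal nitrogen to the alkene carbon that bears the methyl group. C3-N9 drops to a single bond, C6-C4 drops to a single bond, and no atom leaves either molecule. C3, N9, N8, C4 and C6 make up a five-membered ring in the product, with a methyl group on C3, a methoxy group on C6 and a methyl group on C4. As drawn, from left to right, this step is a 1,3-dipolar cycloaddition of a diazo compound to an alkene.

What has to be known before a barrier can be trusted as a number? To begin with, where the structures come from. The saddle point and the minima on both sides were optimised at B3LYP-D3(BJ)/def2-SVP in gas phase, and at that saddle point the reacting atoms form a ring of five atoms. M06-2X/6-311+G(d,p) and ωB97M-V/def2-TZVP enter as single points on those structures.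

Two questions are open: what does a change of level do to the barrier, and how high is the barrier at each level? A careful reader also asks what each energy is and where it is counted from. Energies are given in electronic energy at B3LYP-D3(BJ)/def2-SVP in the gas phase and a barrier is counted from the separated molecules, unless something else is named.

What does the step to the first of the two single-point levels do? From B3LYP-D3(BJ)/def2-SVP to M06-2X/6-311+G(d,p)//B3LYP-D3(BJ)/def2-SVP the barrier, counted from the separated molecules, rises by 2.4 kcal/mol; both barriers are in electronic energy in the gas phase. And the step to the second? From B3LYP-D3(BJ)/def2-SVP to ωB97M-V/def2-TZVP//B3LYP-D3(BJ)/def2-SVP the barrier, counted from the separated molecules, rises by 3.7 kcal/mol; both barriers are in electronic energy in the gas phase.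

A shift leaves the height itself open. What stands at each level, taken in the same order? The starting figure is a barrier of 15.2 kcal/mol above the separated molecules, in electronic energy at B3LYP-D3(BJ)/def2-SVP in the gas phase. Next comes a barrier of 17.6 kcal/mol above the separated molecules, in electronic energy at M06-2X/6-311+G(d,p)//B3LYP-D3(BJ)/def2-SVP in the gas phase. The last figure is a barrier of 18.9 kcal/mol above the separated molecules, in electronic energy at ωB97M-V/def2-TZVP//B3LYP-D3(BJ)/def2-SVP in the gas phase.

One question remains: what lies between the two ends of the step, the reactants on one side and the cyclic product on the other? The calculation starts from a reaction energy of -31.5 kcal/mol between the separate, relaxed molecules of the two sides, in electronic energy at B3LYP-D3(BJ)/def2-SVP in the gas phase. Beside it stands a reaction energy of -37.8 kcal/mol between the separate, relaxed molecules of the two sides, in electronic energy at M06-2X/6-311+G(d,p)//B3LYP-D3(BJ)/def2-SVP in the gas phase. The third figure is a reaction energy of -38.7 kcal/mol between the separate, relaxed molecules of the two sides, in electronic energy at ωB97M-V/def2-TZVP//B3LYP-D3(BJ)/def2-SVP in the gas phase.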